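Reading off the drawing, starting at the reacting atoms. In `COC(=O)[C:3]#[N+:9][S-:6]` an ester group, a methoxycarbonyl, sits directly on C3. C3 is triply bonded to N9, and N9 carries S6 at the end of the chain. Formal charges as drawn: plus on N9, minus on S6. This molecule offers a chain of three atoms, with C3 and S6 as its two ends. S6 and N9 carry no substituent.

The other molecule, `COC(=O)[C:5]#[C:7]c1ccccc1`, is methyl phenylpropiolate. It has a carbon-carbon triple bond between C5 and C7, with another ester group on C5 and a phenyl ring on C7. Neither of these two carbons bears a hydrogen. Each carbon that reacts therefore carries a group: an ester on C3, an ester on C5, a phenyl ring on C7.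

The whole change as drawn: `COC(=O)[C:3]#[N+:9][S-:6].COC(=O)[C:5]#[C:7]c1ccccc1>>COC(=O)[c:3]1[n:9][s:6][c:5](C(=O)OC)[c:7]1-c1ccccc1`. The ends of the chain attach to the two carbons of the triple bond. C3-C7 forms, and in the same step S6-C5 forms. C3-N9 and C7-C5 drop in bond order: each is drawn triple in its reactant, and each is a ring bond in the product. The link between N9 and S6 stays in place.

The product `COC(=O)[c:3]1[n:9][s:6][c:5](C(=O)OC)[c:7]1-c1ccccc1` is an isothiazole, a five-membered ring with sulfur and nitrogen next to each other. Going round it: N9, S6, C5, C7, C3, and back to N9. The ester on C3 stays there, on the ring carbon beside N9. The ester on C5 stays there, on the ring carbon beside S6. The phenyl ring stays on C7, the ring carbon between those two. All three ring carbons are substituted, in the sequence ester, phenyl, ester, and the ring nitrogen and sulfur carry nothing.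

This reaction's class has a card, which rests on 39 reactions of our own computing; each is, as drawn, a 1,3-dipolar cycloaddition of a nitrile sulfide to an alkyne, and has a path that joins its two ends; all of them pair a nitrile sulfide with an internal alkyne, and vary in the group on the nitrile sulfide's carbon and in the group on the beta carbon of the alkynoate. Energies are electronic energies at ωB97M-V/def2-TZVP//B3LYP-D3(BJ)/def2-SVP in the gas phase; a barrier counts from the separated molecules. On the card the middle eight tenths of the barriers run from 2.6 kcal/mol to 9.3 kcal/mol, around a median of 5.6 kcal/mol. How far such an estimate carries, the members show: left out in turn and given the median of the others, they are missed by 2.5 kcal/mol on the mean; for 44% of them the estimate lies within two kcal/mol. For this reaction the estimate, the median of the other members, is 5.5 kcal/mol. The calculation gives a barrier of 6.7 kcal/mol. That lies inside the span of the card's middle eight tenths. At 1.2 kcal/mol too low, the estimate's miss is smaller than the card's mean error of 2.5 kcal/mol. At the saddle point, for C3-C7 eight of ten of the card's reactions have 2.30 Å to 2.51 Å, the card estimates 2.41 Å, and the calculation gives 2.46 Å; for S6-C5 eight of ten of the card's reactions have 2.61 Å to 2.88 Å, the card estimates 2.71 Å, and the calculation gives 2.53 Å. Judged by how far the bond changes have come, the transition state is early.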